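Bonds to make and break, by atom label, in this step: `C[Si](C)(C)[N:1]=[N+:7]=[N-:9].Cl[C:4]#[CH:8]>>C[Si](C)(C)[n:1]1[n:7][n:9][c:4](Cl)[cH:8]1`. As drawn, from left to right, this step is a 1,3-dipolar cycloaddition of an azide to an alkyne. N1-C8 and N9-C4 are the two new bonds, and neither exists on the left. The left side holds two molecules. One is trimethylsilyl azide, `C[Si](C)(C)[N:1]=[N+:7]=[N-:9]`, a chain of three nitrogens, N1, N7 and N9, with a formal plus on N7 and a formal minus on N9. The other is chloroacetylene, `[CH:8]#[C:4]Cl`, whose triple bond is C8-C4. The right side holds one molecule, `C[Si](C)(C)[n:1]1[cH:8][c:4](Cl)[n:9][n:7]1`, a triazole with a five-membered ring of three nitrogens and two carbons. Note the direction of joining: N1-C8 links the chain end that carries the trimethylsilyl group to the alkyne carbon that carries hydrogen. N9-C4 links the bare chain end to the alkyne carbon that carries chlorine. No pair of atoms loses its link, so nothing breaks apart as a connection; what goes is bond multiplicity. Written with localised bonds, C8-C4 is triple on the left and double in the ring on the right, and N1-N7 drops to a single bond. The formal charges on N7 and N9 are gone from the drawing on the right. The class is one in which two molecules become one; the two reaction energies told here are taken between the separate, relaxed molecules of the two sides, as the product side's energy less the reactant side's; the geometries, the harmonic frequencies and the energies all come from one level, B3LYP-D3(BJ)/def2-SVP in the gas phase; 298.15 K, every species an ideal gas at 1 atm. This step's reaction energy: -71.4 kcal/mol in electronic energy, -54.9 kcal/mol in free energy; the correction is +16.5 kcal/mol. The entropy term alone comes to +13.7 kcal/mol: the product is one molecule where two moved and turned freely, and that motion is now vibration; the remaining +2.8 kcal/mol of the correction comes from zero-point energy and thermal enthalpy. Across all classes, over 22,021 computed steps in which two molecules become one (none larger than 28 non-hydrogen atoms), the median of the corrections is +18.1 kcal/mol and four in five fall between +16.1 kcal/mol and +19.7 kcal/mol; for a step whose class is not counted, that gives: electronic reaction energy plus 18.1 kcal/mol, margin 2.0 kcal/mol. That margin comes from the classes counted, most of them cycloadditions, and does not hold for every class: many steps that join two molecules add only about 15 kcal/mol. Set apart as this class, 427 counted steps show a median correction of +18.3 kcal/mol, with +16.9 kcal/mol to +19.8 kcal/mol for four in five; this step lies under that range. To estimate the reaction energy in free energy of a further step of this class, add 18.3 kcal/mol to its electronic reaction energy and allow 1.5 kcal/mol, as far as that range reaches from the median; it is the correction's spread that the margin measures: how accurate the reaction energy is at this level is another matter. On this step, by the count of molecules alone, -71.4 kcal/mol plus 18.1 kcal/mol gives -53.3 kcal/mol, 1.6 kcal/mol from the computed -54.9 kcal/mol: inside the count's margin of 2.0 kcal/mol. The class's rule, worked likewise: -71.4 kcal/mol plus 18.3 kcal/mol gives -53.1 kcal/mol, 1.8 kcal/mol from the computed -54.9 kcal/mol, outside the class's margin of 1.5 kcal/mol; here the coarser rule comes nearer.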